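Groups at the reacting atoms, straight off the drawing. In the pyrone `COC(=O)[c:3]1c(=O)o[cH:7][cH:2][cH:8]1` the ring has six atoms, and C3 carries the methyl ester group, with the ring carbonyl carbon on one side and C8 on the other. C7 carries one hydrogen and is bonded to the ring oxygen and to C2. In the alkene `FC(F)(F)[CH:9]=[CH2:4]` the trifluoromethyl group sits on C9, and C4 is a methylene end. The whole step as drawn: `COC(=O)[c:3]1c(=O)o[cH:7][cH:2][cH:8]1.FC(F)(F)[CH:9]=[CH2:4]>>COC(=O)[C@@:3]12C(=O)O[C@@H:7]([CH:2]=[CH:8]1)[CH2:4][C@H:9]2C(F)(F)F`. As drawn, from left to right, this step is a Diels-Alder reaction of a 2-pyrone with an alkene.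

The pyrone ring is drawn with two carbon-carbon double bonds, C3-C8 and C2-C7, joined through the single bond C8-C2. Two bonds form: C3-C9 and C7-C4. The labels fix the pairing: the ester-bearing carbon joins the trifluoromethyl-bearing carbon, and the carbon next to the ring oxygen joins the methylene end. C9-C4 drops to a single bond, C3-C8 drops to a single bond, C2-C7 drops to a single bond, and C8-C2 rises to a double bond.

The product is bicyclic: a new carbocycle of six atoms, with the ring carbonyl and ring oxygen as a two-atom bridge across it. C3 now bears the ester group, the carbonyl carbon, C8 and C9, and has no hydrogen. C9 bears the trifluoromethyl group and one hydrogen, and is bonded to C3 and C4. C4 is a methylene linking C9 and C7, and C7 bears one hydrogen, the ring oxygen, C2 and C4.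

Geometries from B3LYP-D3(BJ)/def2-SVP; on them electronic energies in the gas phase, barriers from the separated molecules. Between M06-2X/def2-TZVP and ωB97M-V/def2-TZVP this step's barrier moves by +0.1 kcal/mol: from 18.9 kcal/mol to 19.0 kcal/mol. The class's own record, 180 steps computed alike: a median move of +0.1 kcal/mol, eight of ten from -0.3 kcal/mol to +0.4 kcal/mol: this step lies inside that span. In the median the class hardly moves, by +0.1 kcal/mol: what matters is the allowance; the barrier at ωB97M-V/def2-TZVP of a next step computed alike is estimated by its barrier at M06-2X/def2-TZVP with the class's median added, give or take 0.4 kcal/mol: it held in eight of ten or more of these steps. If nothing is added, this step's barrier at M06-2X/def2-TZVP is 0.1 kcal/mol off the one at ωB97M-V/def2-TZVP; adding the median gives 19.0 kcal/mol and leaves 0.0 kcal/mol: within the allowance. The 180 steps counted include this step.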